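The bonds at stake in `c12c(C(=O)N(C[CH:1]=[CH2:7])c3c(cc(c[c:3]3)N)O1)cccn2>>O=C1c2c(Oc3cc(N)c[c:3]4c3N1C[C@@H:1]4[CH2:7])nccc2` are C1-C3, a new bond, and C7-C1, which falls to a single bond. C3 is the ring carbon that carries the unpaired electron as drawn, and it bears no hydrogen. One neighbour of C3 bears the amide nitrogen, and the carbon next but one to C3 bears an amino group. The amide nitrogen also carries the allyl group, whose inner carbon is C1 and whose terminal methylene carbon is C7. That nitrogen belongs to a seven-membered ring, which also holds the carbonyl carbon and an oxygen atom and is fused to the pyridine ring and the benzene ring. In the product, C1, C3, the carbon bearing the nitrogen, the nitrogen and the methylene carbon next to C1 make up the new ring. The unpaired electron sits on C7, outside that ring. The drawing shows an attack of an aryl radical on an allyl group that makes a five-membered ring.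

How far apart are C1 and C3 at the saddle, and how long is C7-C1 there? The optimised structure shows a C1-C3 length of 2.32 Å in the transition state and C7-C1 at 1.34 Å at the saddle. What lengths stand on either side of these? The computation gives a C7-C1 distance of 1.32 Å in the path's first minimum. On the other side stand C1-C3 at 1.52 Å in the path's last minimum and C7-C1 at 1.48 Å in the path's last minimum.

How high is the climb, and where does the step finish? For these energies, gas-phase electronic energy is meant, counted from the path's first minimum. A neural network potential named OrbMol v2 produced energies and geometries. The calculation arrives at a barrier that comes to 2.2 kcal/mol. The step comes with a -34.0 kcal/mol reaction energy between the two end minima. A single initial conformer underlies the barrier. The potential aims to copy ωB97M-V in def2-TZVPD.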